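At first sight the forecaster judged the step to be a matter of one molecule alone. I write it down as drawn, before anything else. `C/[C:7]([CH:6]=[CH2:3])=[CH:4]\COC/[CH:9]=[CH:1]/C(F)(F)F>>C[C:7]1=[CH:6][CH2:3][C@@H:1](C(F)(F)F)[C@@H:9]2COC[C@H:4]12`

As drawn, from left to right, this step is an intramolecular Diels-Alder reaction.

I read the atoms one at a time. C3, C6, C7 and C4 make up the diene chain. C7 carries a methyl group. C9 and C1 share the other double bond. C1 carries the trifluoromethyl group. A chain of methylene, oxygen and methylene links C4 to C9. Two bonds form: C3-C1 and C4-C9. C6-C7 rises to a double bond. C3-C6, C7-C4 and C1-C9 each drop to a single bond. The drawn product has a six-membered carbon ring fused to a five-membered ring that holds the oxygen. I commit to that map and follow the forecaster's reasoning before I touch a number.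

The forecaster reasoned that the trifluoromethyl group would pull electron density from the C1-C9 double bond. It reasoned that C9 would be the better acceptor of a new bond. The forecaster thought the methylene end at C3 would have a harder target in C1. It expected the tether to hold C4 and C9 close together. All this should make C4-C9 noticeably shorter than C3-C1 at the transition state.

The barrier comes next in that reasoning. The forecaster reasoned that a reaction inside one molecule would shed much of the entropic penalty. It thought the trifluoromethyl group would help somewhat. It expected the single methyl group on the diene and two partly made bonds to push the other way. It guessed one figure for the free-energy barrier from that balance.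

The forecaster judged that bond formation would be only partway at the transition state. It expected the diene to be still short of flattening into the new ring. The transition state should therefore be central.

I turn to the calculation. Energies come first, and I fix their terms once. What follows is free energy (low modes after Grimme, 1 atm) at PBE0-D3(BJ)/def2-SVP on geometries from B3LYP-D3(BJ)/def2-SVP in the gas phase wherever nothing else is named, with each barrier counted from the reactant at its lowest located minimum. Between the two ends of the step I take a reaction energy in free energy (low modes after Grimme, 1 atm) between the separate, relaxed molecules of the two sides at PBE0-D3(BJ)/def2-SVP//B3LYP-D3(BJ)/def2-SVP in the gas phase that comes to -45.0 kcal/mol. Now the climb. The calculation gives a 19.8 kcal/mol barrier in free energy (low modes after Grimme, 1 atm) above the reactant at its lowest located minimum at PBE0-D3(BJ)/def2-SVP//B3LYP-D3(BJ)/def2-SVP in the gas phase. The blind forecast of 26.0 kcal/mol for the barrier in free energy (low modes after Grimme, 1 atm) above the reactant at its lowest located minimum at PBE0-D3(BJ)/def2-SVP//B3LYP-D3(BJ)/def2-SVP in the gas phase came out 6.2 kcal/mol too high.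

Then the saddle point itself. It carries a single imaginary frequency of 401i cm-1, and the path has a single stage. I take the forming bonds one by one. The optimised structure has a C3-C1 distance of 2.37 Å at the transition state. The forecast of 2.42 Å for C3-C1 came out 0.05 Å too long, which counts as a hit. The second forming bond comes with a C4-C9 distance of 2.21 Å. The forecast of 2.15 Å for C4-C9 came out 0.06 Å too short, which counts as a hit. C4-C9 at the transition state, 2.21 Å, is shorter than C3-C1, 2.37 Å. For scale, I set beside them a C3-C1 distance of 1.54 Å at the product end of the path and a C4-C9 distance of 1.55 Å. Of the stretching of the two forming bonds in the imaginary mode, C3-C1 makes up 55%.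

How far have the bonds come? To answer that, I fix the terms again: charges are IAO charges and bond orders are Wiberg bond orders in the IAO basis, at B3LYP-D3(BJ)/def2-SVP. The forming bonds show a C3-C1 bond order of 0.30 at the transition state and a C4-C9 bond order of 0.33. Along the diene chain I read a C3-C6 bond order of 1.56, a C6-C7 bond order of 1.33 and a C7-C4 bond order of 1.46. The remaining double bond carries a C1-C9 bond order of 1.51. C3-C1 has made 30% of its change in bond order, and C4-C9 has made 33% of its change in bond order. On average the two forming bonds stand at 32% of their change in bond order. The blind forecast that the transition state would be central does not hold: this is an early transition state. For steps of this kind the more reliable ωB97M-V/def2-TZVP puts the barrier about 7 kcal/mol higher than PBE0-D3(BJ)/def2-SVP does. For steps of this kind ωB97M-V/def2-TZVP puts the reaction energy about 7 kcal/mol higher than PBE0-D3(BJ)/def2-SVP does, which would make it about -38 kcal/mol in free energy for this step.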